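Student: How far along its path does the saddle point of this step lie, and does the step go with the others of its class?

Tutor: Let us begin at the reactant end of the path, before any bond has started to change, with the step as drawn: `Brc1ccc([C:8]([CH:9]=[C:3]=[O:4])=[O:1])cc1.CO[C:7]#[CH:10]>>CO[c:7]1[o:1][c:8](-c2ccc(Br)cc2)[cH:9][c:3](=[O:4])[cH:10]1`. As drawn, from left to right, this step is a [4+2] cycloaddition of an alpha-oxoketene with an alkyne to a 4H-pyran-4-one.

At the reactant end there are two molecules, held in one complex. The one on the left is the alpha-oxoketene `[O:4]=[C:3]=[CH:9][C:8](=[O:1])c1ccc(Br)cc1`. Read its chain of atoms from the ketone oxygen: O1 is double-bonded to C8, C8 is singly bonded to C9, C9 is double-bonded to C3, and C3 is double-bonded to O4. C8 also carries a bromophenyl group, with the bromine para to the point of attachment. C9 carries one hydrogen. C3 carries no hydrogen, and its neighbours are C9 and O4 alone.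

The other molecule is the alkyne `[CH:10]#[C:7]OC`. Its triple bond joins C7 and C10. C7 carries a methoxy group through that group's oxygen, and C10 is the terminal carbon, with one hydrogen.

Now walk to the product end. Two bonds form: O1-C7 closes at the methoxy-bearing carbon of the alkyne, and C3-C10 forms at its hydrogen-bearing carbon. No bond breaks, and no atom leaves. The ring of the product `CO[c:7]1[cH:10][c:3](=[O:4])[cH:9][c:8](-c2ccc(Br)cc2)[o:1]1` has six atoms, which run O1, C8, C9, C3, C10, C7 and back to O1. O4 stays outside that ring as the carbonyl oxygen on C3. The bromophenyl group stays on C8, the methoxy group stays on C7, and C9 and C10 each keep their hydrogen. C7 ends up bonded to two oxygens, O1 and the methoxy oxygen.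

The other bonds of the ring are redrawn as well. C8-C9 rises to a double bond. O1-C8 drops to a single bond, and C9-C3 drops to a single bond. C7-C10, a triple bond in the alkyne, stands in the ring as a double bond. O4-C3 is drawn as a double bond at both ends of the path.

So how far have the two new bonds come at the saddle point, and where does this step stand among its like?

At B3LYP-D3(BJ)/def2-SVP in the gas phase: electronic energies, counted from the complex of the two partners; a bond's progress is the share made of its change in Wiberg bond order between the path's two ends. The step has a barrier of 9.2 kcal/mol and a reaction energy of -67.6 kcal/mol. The saddle point has O1-C7 at 2.66 Å (bond order 0.02) and C3-C10 at 2.11 Å (bond order 0.30). On the mean the two forming bonds have come 15% of their way at the saddle point; the 102 steps of its class computed alike show a median of 24%, eight of ten between 15% and 27%: this step lies at the lower edge of that span, within a point of its end. Halved at the median of their reaction energies, -58.8 kcal/mol, these steps show a median of 21% at the saddle points of the more downhill half and of 26% in the other half: in this class the bonds have come less far at the saddle points of the more downhill steps; this step is of the more downhill half. Beside two other classes computed alike, from the most downhill on, each with its median reaction energy and the median of how far the bonds have come at its saddle points: this step's class, 102 steps: -58.8 kcal/mol, 24%; a [2+2] cycloaddition of two ketenes to a 4-alkylidene beta-lactone (the diketene type), 245 steps: -30.7 kcal/mol, 33%; an azide-tetrazole ring closure, 383 steps: +0.9 kcal/mol, 36%. Of every 100 steps of this step's class 0 have the bond in O1-C7's place further along at the saddle point, 81 the one in C3-C10's place, and in 19 the two are level or no call can be made; in this step C3-C10 is the further along. On a next step of this step's class allow for 9 points to either side of the class's median: eight of ten or more of its steps lie within that; less far the more downhill that next step is. At the more reliable ωB97M-V/def2-TZVP the median reaction energy for the azide-tetrazole ring closure would be about -5 kcal/mol in place of +0.9 kcal/mol, so over half of the steps counted for it are downhill, not uphill.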